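`CC(C)[C@@H:8]([CH:6]=[CH2:5])[O:4][C:1](C)=[CH2:2]>>CC(C)/[CH:8]=[CH:6]\[CH2:5][CH2:2][C:1](C)=[O:4]`

`C[C@@H:8]([CH:6]=[CH2:5])[O:4][C:1](C)=[CH2:2]>>C/[CH:8]=[CH:6]\[CH2:5][CH2:2][C:1](C)=[O:4]`

The pair shown is made of two reactions of a single class: from left to right as drawn, a Claisen-type [3,3]-sigmatropic rearrangement of an allyl vinyl or allyl aryl ether, sulfide or amine each time.

Notes to self: the isopropyl member and the methyl member share one set of labelled reacting atoms, and the bond changes are identical in both. Left-hand side, each member: an open-chain ether in which O4 links C8 to C1. C1 carries a methyl group and is double-bonded to the methylene end C2. C8 is a stereocentre bearing a hydrogen and C6, which is double-bonded to the terminal C5. Right-hand side, each member: an open-chain ketone with C1 as its carbonyl carbon and O4 as its oxygen, joined through C2 and C5 to C6 and then C8. What's new on the right is the bond C2-C5; O4-C8 is gone. C1-O4 rises to a double bond, and so does C8-C6. C2-C1 drops to a single bond, and so does C6-C5. The one changed group: an isopropyl group in the isopropyl member, a methyl group in the methyl member. On the left it sits directly on C8, an atom whose bonds change. On the right it is still on C8, now an end of the double bond to C6.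

Only the level changes; the reaction energies stay electronic and in the gas phase; at neither level is a structure relaxed again: reactants and products stand as optimised at B3LYP-D3(BJ)/def2-SVP; right-hand side less left-hand side, taken between the reactant and the product, each at its lowest located minimum: that is either member's reaction energy; two reaction energies within 1.0 kcal/mol of each other are too close to call; otherwise the more negative one is named as the lower. At B3LYP/def2-SVP the isopropyl member shows a reaction energy of -19.7 kcal/mol, the methyl member one of -19.6 kcal/mol: too close to call, the difference being 0.1 kcal/mol. The reaction energies at B3LYP-D3(BJ)/def2-SVP are -17.9 kcal/mol (the isopropyl member) and -19.8 kcal/mol (the methyl member): a difference of 1.9 kcal/mol, and the methyl member lies lower. Subtracting the isopropyl member's reaction energy from the methyl member's gives the energy of a formal exchange: the methyl member's reaction forwards, the isopropyl member's backwards. Between B3LYP/def2-SVP and B3LYP-D3(BJ)/def2-SVP the shifts in reaction energy are +1.8 kcal/mol for the isopropyl member, -0.2 kcal/mol for the methyl member; that takes the difference from +0.1 kcal/mol to -1.9 kcal/mol: a change of 2.0 kcal/mol. For 1,479 pairs from 1,517 reactions of the class, 0.7 kcal/mol is the median size of a difference's change, 1.5 kcal/mol that of a reaction energy's shift; in eight pairs out of ten the change is 1.5 kcal/mol or less; ranking is possible at B3LYP/def2-SVP for 1,088 pairs: at B3LYP-D3(BJ)/def2-SVP the ranking comes out the same in 931, opposite in 5, too close to call in 152; this pair was itself counted. In the case of one more pair from this class, carry the difference at B3LYP/def2-SVP over unchanged; eight times out of ten the difference at B3LYP-D3(BJ)/def2-SVP lies within 1.5 kcal/mol of that; the lower member stays the lower in 931 of 1,088 pairs that can be ranked; for a single reaction energy the median shift is 1.5 kcal/mol, two times the difference's 0.7 kcal/mol or more; agreement between the two settings is counted; the accuracy of either level is a separate matter. Held against that rule, this pair's difference changes by 2.0 kcal/mol, outside the rule's 1.5 kcal/mol; the call is too close at B3LYP/def2-SVP; at B3LYP-D3(BJ)/def2-SVP the lower reaction energy belongs to the methyl member.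

How often such an estimate holds was counted on some computed cases of the class; for further cases it may hold less often.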